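`CC[C:6]#[N+:2][CH2-:5].C/[CH:3]=[CH:9]\OC(F)(F)F>>CC[C:6]1=[N:2][CH2:5][C@H:9](OC(F)(F)F)[C@@H:3]1C`

`CC[C:6]#[N+:2][CH2-:5].C/[CH:3]=[CH:9]\CC#N>>CC[C:6]1=[N:2][CH2:5][C@H:9](CC#N)[C@@H:3]1C`

As drawn, from left to right, either reaction is a 1,3-dipolar cycloaddition of a nitrile ylide to an alkene.

The single change between the two structures lies on C9 of the alkene: the trifluoromethoxy member carries a trifluoromethoxy group there, and the cyanomethyl member carries a cyanomethyl group. An oxygen atom joins the group to C9 in the trifluoromethoxy member, and a methylene carbon does so in the cyanomethyl member. The nitrile ylide is the same molecule in both reactions: C6 bears an ethyl group and is triple-bonded to N2, which carries the formal positive charge, and N2 is joined to the methylene carbon C5, which carries the formal negative charge. The alkene has its double bond between C3 and C9, with a methyl group on C3. Two new bonds form, C6-C3 and C5-C9, and C3-C9 drops to a single bond. No bond breaks. The varied group therefore sits directly on an atom that gains a bond, and next to C3, which gains the other one. Each product is a neutral five-membered ring of C6, N2, C5, C9 and C3, with a double bond between C6 and N2 and the ethyl group still on C6.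

Either member's barrier starts from the separated molecules; both kinds of energy rest on the geometries computed at B3LYP-D3(BJ)/def2-SVP, and the harmonic frequencies are computed there too; the barriers are given at B3LYP-D3(BJ)/def2-SVP, in the gas phase, all of them; which barrier is the lower is said only for gaps over 1.0 kcal/mol; zero-point-corrected means that the zero-point energy of the harmonic vibrations is added to the electronic energy. In electronic energy the calculation gives 4.6 kcal/mol for the trifluoromethoxy member and 2.8 kcal/mol for the cyanomethyl member: the cyanomethyl member has the lower barrier, by 1.8 kcal/mol. In the zero-point-corrected energy, the trifluoromethoxy member has a barrier of 5.6 kcal/mol and the cyanomethyl member one of 3.8 kcal/mol: the two lie 1.8 kcal/mol apart, and the cyanomethyl member has the lower barrier. The change from electronic energy to the zero-point-corrected energy moves the trifluoromethoxy member's barrier by +1.0 kcal/mol and the cyanomethyl member's by +1.0 kcal/mol; the gap, the cyanomethyl member's barrier less the trifluoromethoxy member's, stays at -1.8 kcal/mol: unchanged to the tenth. With 128 pairs of 130 reactions of this class counted, the same change of the kind of energy moves a barrier by 1.3 kcal/mol in the median and a pair's gap by 0.2 kcal/mol, sizes without sign; eight of ten gaps move by 0.4 kcal/mol or less; of the 94 pairs whose gap is called in electronic energy, the order in the zero-point-corrected energy is the same in 93, the reverse in none and too close to call in 1; the class's count takes in this pair too. If a further pair of this class is in question, the gap in electronic energy carries over to the zero-point-corrected energy as it is, within 0.4 kcal/mol in eight cases of ten; against a gap's 0.2 kcal/mol, a barrier's own median move is 1.3 kcal/mol: twice as much or more; none of these numbers says how accurate the harmonic treatment is. This pair's own move of the gap, 0.0 kcal/mol, lies within the 0.4 kcal/mol that covers eight cases of ten; and the order stands: the lower barrier is the cyanomethyl member's in electronic energy and in the zero-point-corrected energy.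

How often such an estimate holds was counted on some computed cases of the class; for further cases it may hold less often.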